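The step turns on a bond made and a bond broken at the metal: `[Pd+:6]<-1([C@@H:1]([CH2:5]c2c(cccc2)[C@@H]2NN=C(c3ccc(cc3)-c3ccccc3)C2)C(OC)=O)<-[P:3](CC[P:4]1(C(C)C)C(C)C)(C(C)C)C(C)C>>[PdH+:6]<-1<-2(<-[CH:5](=[CH:1]1C(=O)OC)c1ccccc1[C@@H]1NN=C(C1)c1ccc(cc1)-c1ccccc1)<-[P:3](C(C)C)(CC[P:4]2(C(C)C)C(C)C)C(C)C`. As drawn, Pd6-H5 forms, and C5-H5 breaks; C5 joins Pd6 as part of the bound alkene. As drawn, the step is a beta-hydride elimination at cationic palladium. An arrow marks a ligand atom that lends electrons to the metal, and neighbouring carbons with arrows are held side-on as one unit. The origin of both energies and geometries is OrbMol v2, a neural network potential.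

At the outset Pd6 holds C1, which carries a methyl ester, and the neighbouring C5 carries H5 and a benzene ring. That benzene ring bears, at the adjacent position, a five-membered ring with two bonded nitrogens, and this ring in turn carries a biphenyl group. The ligands of Pd6 at the start include bis(diisopropylphosphino)ethane. Its isopropyl groups sit on P3 and P4, and with Pd6 its ethane bridge forms a five-membered ring. The complex carries one positive charge in all, and the counterion was left out.

What does Pd6 hold at the start beyond the bonds on the page? Though it is not drawn, at the start H5 and C5 are already held by Pd6, an agostic contact. Which atoms stand opposite each other across the metal? At the start C1 stands across Pd6 from P4, at the end the former H5 from P3; rearranged forms were not examined. Which way do the groups on the alkene point? The bound alkene ends with its two groups on opposite sides of the double bond.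

How do the atoms shift along the path? The account begins with the atoms at the reacting centre. At the outset C5-H5 is 1.21 Å, at the top 1.69 Å, and Pd6-H5 runs from 1.58 Å at the top to 1.57 Å at the finish. At the outset Pd6-C5 is 2.30 Å, at the top 2.28 Å, and Pd6-C1 goes from 2.07 Å through 2.16 Å at the top to 2.28 Å. C1-C5 goes from 1.48 Å at the outset to 1.41 Å at the top and to 1.37 Å at the finish. The phosphorus atoms carry the remaining motion. At the outset Pd6-P3 is 2.27 Å, at the top 2.33 Å, at the finish 2.37 Å, and Pd6-P4 is 2.32 Å at the outset, 2.27 Å at the top and 2.24 Å at the finish. The angle P4-Pd6-H5 moves from 86° at the top to 75° at the finish.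

OrbMol v2 was fitted to ωB97M-V/def2-TZVPD, and a small network taught at this level on similar steps corrected its electronic energies. What does the climb cost, and where does the path end? The scale is gas-phase electronic energy, from the starting minimum. This step carries a barrier of 3.8 kcal/mol. One initial conformer lies behind the barrier. The second minimum sits 1.8 kcal/mol above the first. In one direction, forward or back, the barrier lies near the method's error. Electronic energies contain no zero-point energy, and a hydrogen moves in this step. The earlier and later steps of the cycle were not computed.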